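Start from the drawing. `C[CH:7]=[N+:5]=[N-:8]` is a diazo compound: C7 carries a methyl group and one hydrogen and is bonded to the central nitrogen N5, with N8 at the end of the chain. N5 has the formal plus charge and N8 the formal minus. `[CH:1]#[C:4]Cc1c(F)c(F)c(F)c(F)c1F` is a terminal alkyne: C1 carries only a hydrogen, while C4 carries a methylene group that links it to a pentafluorophenyl ring.

Either way the product is a ring of five atoms: C7, N5, N8 and the two alkyne carbons. Two bonds form on each path, and the fork lies in which alkyne carbon goes where. On the path named substituted carbon at nitrogen, drawn as `C[CH:7]=[N+:5]=[N-:8].Fc1c(F)c(F)c(C[C:4]#[CH:1])c(F)c1F>>C[C@@H:7]1[N:5]=[N:8][C:4](Cc2c(F)c(F)c(F)c(F)c2F)=[CH:1]1`, the new bonds are C7-C1 and N8-C4. On the path named substituted carbon at carbon, drawn as `C[CH:7]=[N+:5]=[N-:8].Fc1c(F)c(F)c(C[C:4]#[CH:1])c(F)c1F>>C[C@H:7]1[N:5]=[N:8][CH:1]=[C:4]1Cc1c(F)c(F)c(F)c(F)c1F`, the new bonds are C7-C4 and N8-C1. As drawn, C7-N5 drops to a single bond, and each product has a double bond at N5-N8 and another between the two alkyne carbons.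

The forecaster reasoned that C7 would be the electron-rich end of the dipole. It expected that C7 would seek the more electrophilic alkyne carbon, and it judged that this carbon would be the terminal C1, which is probably mistaken, as an alkyl substituent usually makes the terminal carbon the more electron-rich one. On the same probably mistaken view, the forecaster argued that the substituent on C4 would polarise the triple bond to make C1 electrophilic, and it thought that the pentafluorophenyl ring would sharpen this supposed polarisation slightly through the methylene. The forecaster reasoned that the methyl on C7 would run into the fluorinated benzyl group if C7 approached C4, and it reasoned that sending N8 toward C4 would avoid that contact. The forecaster thought that the alkyl substituent would make the electronic bias moderate, and it expected that the two barriers would stand apart by a clear gap. The forecaster expected that the path with the substituted carbon at nitrogen would have the lower barrier.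

Unless the sentence names something else, read every energy as electronic energy at ωB97M-V/def2-TZVP on geometries from B3LYP-D3(BJ)/def2-SVP in the gas phase and every barrier as measured from the separated molecules. The blind forecast that the substituted carbon at nitrogen path would have the lower barrier holds: the barrier in electronic energy above the separated molecules at ωB97M-V/def2-TZVP//B3LYP-D3(BJ)/def2-SVP in the gas phase on the substituted carbon at carbon path, 14.2 kcal/mol, is higher than that on the substituted carbon at nitrogen path, 12.7 kcal/mol. For the size of the separation, the blind forecast of 2.5 kcal/mol for the gap by which the substituted carbon at nitrogen path would lie below the other, both barriers taken in electronic energy above the separated molecules at ωB97M-V/def2-TZVP//B3LYP-D3(BJ)/def2-SVP in the gas phase, came out 1.0 kcal/mol too large, which counts as a hit.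

Now the saddle points themselves. On each path the reacting atoms form a ring of five atoms there. The optimised structures have C7-C1 at 2.24 Å and N8-C4 at 2.39 Å at the transition state of the substituted carbon at nitrogen path, and C7-C4 at 2.27 Å and N8-C1 at 2.32 Å at the transition state of the substituted carbon at carbon path. The transition state is early in both paths.

Setting the two paths side by side, the barrier in electronic energy above the separated molecules at ωB97M-V/def2-TZVP//B3LYP-D3(BJ)/def2-SVP in the gas phase of the substituted carbon at carbon path lies 1.5 kcal/mol above that of the substituted carbon at nitrogen path. The substituted carbon at nitrogen path is favoured over the substituted carbon at carbon path, of the paths computed.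

Where do the two saddle points differ in charge? The charges are IAO charges and the bond orders are of Wiberg's kind, in the IAO basis, at B3LYP-D3(BJ)/def2-SVP. At the diazo carbon, the charge on C7 at the transition state of the substituted carbon at nitrogen path, -0.12 e, and that at the transition state of the substituted carbon at carbon path, -0.13 e, are about the same. At the end nitrogen, the charge on N8 at the transition state of the substituted carbon at carbon path, -0.09 e, is more positive than that at the transition state of the substituted carbon at nitrogen path, -0.12 e. The alkyne carbons come next, with C1 with a charge of -0.25 e at the transition state of the substituted carbon at nitrogen path and C4 with a charge of -0.07 e. The rival path shows C1 with a charge of -0.25 e at the transition state of the substituted carbon at carbon path and C4 with a charge of -0.07 e.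

On to the two products: the reaction energy in electronic energy between the separate, relaxed molecules of the two sides at ωB97M-V/def2-TZVP//B3LYP-D3(BJ)/def2-SVP in the gas phase on the substituted carbon at nitrogen path, -61.0 kcal/mol, is lower than that on the substituted carbon at carbon path, -59.9 kcal/mol. One check on the barriers: the barrier in electronic energy above the separated molecules at B3LYP-D3(BJ)/def2-SVP in the gas phase on the substituted carbon at nitrogen path, 9.6 kcal/mol, is lower than that on the substituted carbon at carbon path, 11.1 kcal/mol.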